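What happens when these two molecules meet, `CO[C:8]([CH:7]=[CH2:5])=[CH2:2].O=C1OC[CH:4]=[CH:3]1>>CO[C:8]1=[CH:7][CH2:5][C@H:3]2C(=O)OC[C@H:4]2[CH2:2]1`, and how high is the barrier?

Let us read the drawing from its substituents outward. The molecule `CO[C:8]([CH:7]=[CH2:5])=[CH2:2]` is a diene with four carbons in a row: C2, C8, C7 and C5. C2 and C5 are its two methylene ends, C7 bears one hydrogen, and C8 bears a methoxy group through its oxygen. The methoxy group therefore sits on an inner carbon of the diene, right next to the end C2. The molecule `O=C1OC[CH:4]=[CH:3]1` is a five-membered lactone with the double bond C3-C4 in its ring. C3 and C4 each bear one hydrogen. C3 is joined to the carbonyl carbon of the ester group, and C4 is joined to the ring methylene group, which carries the ring oxygen.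

As drawn, from left to right, this step is a Diels-Alder reaction.

Two new bonds form: C5-C3 and C2-C4. The methylene end C5 thus joins the carbon next to the carbonyl group, and the methylene end C2 joins the carbon next to the ring methylene group. C3-C4 drops to a single bond, as do C5-C7 and C8-C2, while C7-C8 rises to a double bond. At the saddle point the reacting atoms form a ring of six atoms, and the transition state is endo. The product, `CO[C:8]1=[CH:7][CH2:5][C@H:3]2C(=O)OC[C@H:4]2[CH2:2]1`, has a new six-membered carbon ring that shares C3 and C4 with the lactone. In it, C2 and C5 are ring methylene groups, C3 and C4 each bear one hydrogen, and C8 bears the methoxy group on the new ring double bond.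

The geometries come from B3LYP-D3(BJ)/def2-SVP; the barriers, electronic energies in the gas phase, count from the separated molecules. Between B3LYP-D3(BJ)/def2-SVP and B3LYP-D3(BJ)/def2-TZVP this step's barrier moves by +5.0 kcal/mol: from 12.1 kcal/mol to 17.1 kcal/mol. Among the 3,831 steps of its class computed alike the median move is +4.1 kcal/mol; between +3.3 kcal/mol and +5.1 kcal/mol lie eight of ten: this step lies inside that span. For a next step of this class computed alike: add the class's median to the barrier at B3LYP-D3(BJ)/def2-SVP and allow for 1.0 kcal/mol: so near the sum came to the barrier at B3LYP-D3(BJ)/def2-TZVP in eight of ten or more of these steps. On this step itself 12.1 kcal/mol with the median added gives 16.2 kcal/mol, 0.9 kcal/mol from the 17.1 kcal/mol at B3LYP-D3(BJ)/def2-TZVP: within that allowance.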